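`[CH:7]#[N+:9][S-:6].C[C:8](C)=[CH:3]c1ncco1>>C[C:8]1(C)[S:6][N:9]=[CH:7][C@@H:3]1c1ncco1`

`[CH:7]#[N+:9][S-:6].C[C:8](C)=[CH:3]c1c(F)c(F)c(F)c(F)c1F>>C[C:8]1(C)[S:6][N:9]=[CH:7][C@@H:3]1c1c(F)c(F)c(F)c(F)c1F`

The two reactions shown share their class: either one, taken from left to right as drawn, is a 1,3-dipolar cycloaddition of a nitrile sulfide to an alkene.

One change separates the two drawings: the oxazol-2-yl member has an oxazol-2-yl group on C3 where the pentafluorophenyl member has a pentafluorophenyl group. Left-hand side, both members: the nitrile sulfide, with C7 bearing a hydrogen and joined by a triple bond to N9, and N9 bonded to S6; N9 carries the formal plus charge, S6 the formal minus. Beside it stands the alkene, a C3-C8 double bond with two methyl groups on C8, and a hydrogen and the group on C3. Right-hand side: one neutral molecule, with a five-membered ring running C3, C7, N9, S6, C8 and closing on C3. Two bonds are new there: C7-C3 forms and S6-C8 forms. C3-C8 drops to a single bond, C7-N9 is a double bond where the left-hand side has a triple bond, and the two formal charges are gone. Note on the group: in the oxazol-2-yl member it is a five-membered ring of oxygen, nitrogen and three carbons, attached through the carbon between oxygen and nitrogen; in the pentafluorophenyl member it is a six-carbon ring with fluorine on the five carbons that do not carry the attachment. On both sides it sits directly on C3, itself one of the atoms whose bonds change.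

Two reaction energies within 1.0 kcal/mol of each other are too close to call; otherwise the more negative one is named as the lower; either member's reaction energy is a difference between the separate, relaxed molecules of the two sides: right-hand side less left-hand side; what is compared throughout is the electronic reaction energy in the gas phase; the four numbers rest on the structures optimised at B3LYP-D3(BJ)/def2-SVP.

For the reaction energy at B3LYP/def2-SVP the calculation returns -30.7 kcal/mol for the oxazol-2-yl member and -33.0 kcal/mol for the pentafluorophenyl member: the pentafluorophenyl member is lower in reaction energy by 2.3 kcal/mol.

At B3LYP-D3(BJ)/def2-SVP the oxazol-2-yl member shows a reaction energy of -39.9 kcal/mol, the pentafluorophenyl member one of -43.1 kcal/mol; the two differ by 3.2 kcal/mol, with the pentafluorophenyl member the lower.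

The difference, the pentafluorophenyl member's reaction energy less the oxazol-2-yl member's, is itself a reaction energy: that of a formal exchange, the pentafluorophenyl member's reaction run forwards and the oxazol-2-yl member's run backwards.

The step from B3LYP/def2-SVP to B3LYP-D3(BJ)/def2-SVP changes the reaction energy of the oxazol-2-yl member by -9.2 kcal/mol and that of the pentafluorophenyl member by -10.1 kcal/mol; with its sign, the difference is -2.3 kcal/mol before and -3.2 kcal/mol after the change, 0.9 kcal/mol apart.

For this class the count runs over 1,131 pairs, which draw on 621 reactions: this change of level shifts a reaction energy by 10.1 kcal/mol and the difference within a pair by 0.9 kcal/mol, median sizes; in eight pairs out of ten the difference changes by at most 1.9 kcal/mol; ranking is possible at B3LYP/def2-SVP for 879 pairs: at B3LYP-D3(BJ)/def2-SVP the ranking comes out the same in 792, opposite in 6, too close to call in 81; that count includes this pair.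

On a further pair from this class, take the difference at B3LYP-D3(BJ)/def2-SVP to be its value at B3LYP/def2-SVP: within 1.9 kcal/mol of that value eight times out of ten; the ranking is kept in 792 of 879 ranked pairs; for a single reaction energy the median shift is 10.1 kcal/mol, two times the difference's 0.9 kcal/mol or more; agreement between the two settings is counted; the accuracy of either level is a separate matter.

In this pair the difference changes by 0.9 kcal/mol, within the rule's 1.9 kcal/mol; the ranking is the same both times: the pentafluorophenyl member lies lower at B3LYP/def2-SVP and at B3LYP-D3(BJ)/def2-SVP.

How often such an estimate holds was counted on some computed cases of the class; for further cases it may hold less often.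

On the same geometries the more reliable ωB97M-V/def2-TZVP gives reaction energies of -49.1 kcal/mol for the oxazol-2-yl member and -49.6 kcal/mol for the pentafluorophenyl member. By those values the two reaction energies are too close to rank.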